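As `Fc1cc(F)cc(/[CH:4]=[CH:7]\[CH2:8][N:1]=[N+:6]=[N-:5])c1>>Fc1cc(F)cc([C@H:4]([N:5]=[N+:6]=[N-:1])[CH:7]=[CH2:8])c1` draws it, N5-C4 forms. N1-C8 breaks in the same step. As drawn, from left to right, this step is a [3,3]-sigmatropic shift of an allylic azide (Winstein rearrangement). On the left stands an azide on a three-carbon chain: C8 is a methylene carbon bonded to N1 and C7, and C7 is joined by a double bond to C4, which bears one hydrogen and the aryl ring. That ring is a phenyl ring with a fluorine at each of the two positions meta to its bond to C4. The double bond is drawn cis, with the ring and C8 on the same side. The azide unit runs from N1 through N6 to N5 at its free end, and N6 carries the formal positive charge. On the right stands an isomer, again an allylic azide, whose nitrogen chain runs from N5 on C4 through N6 to N1 at the free end. C4 now bears four different groups, namely hydrogen, the aryl ring, N5 and C7, and the drawing gives it a defined configuration. C7-C4 drops to a single bond, and C8-C7 rises to a double bond, which makes C8 the terminal methylene of a vinyl group on C4. The two levels differ in how the energy is computed, not in the structures: the geometries are those of B3LYP-D3(BJ)/def2-SVP; the energies are electronic, in the gas phase; each reaction energy is taken between the reactant and the product, each at its lowest located minimum. For this step the calculation gives a reaction energy of 2.6 kcal/mol at B3LYP-D3(BJ)/def2-SVP and of 0.1 kcal/mol at ωB97M-V/def2-TZVP, a shift of -2.5 kcal/mol. For this class (108 counted steps), the same change of level shifts the reaction energy by -1.6 kcal/mol in the median, by -2.5 kcal/mol to -0.5 kcal/mol in eight of ten; this step is among those counted and lies at the lower end of that span. For a further step of this class, take 1.6 kcal/mol off the value at B3LYP-D3(BJ)/def2-SVP, and the result estimates that step's reaction energy at ωB97M-V/def2-TZVP, with a margin of 1.1 kcal/mol (how far that span reaches from its median); that margin is on the change of level alone. This step by the rule: 2.6 kcal/mol less 1.6 kcal/mol comes to 1.0 kcal/mol, where ωB97M-V/def2-TZVP gives 0.1 kcal/mol, 0.9 kcal/mol away, inside the margin.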